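From the structures alone one would expect a mismatched pairing, with a cyano group on each of the two molecules. The reaction as drawn is `N#C[C:4]1=[CH:1]CC[CH:6]=[CH:3]1.C[C:7]#[C:5]C#N>>C[C:7]1=[C:5](C#N)[C@H:1]2CC[C@@H:6]1[CH:3]=[C:4]2C#N`. The step drawn here, read from left to right, is a Diels-Alder reaction with an alkyne as the dienophile. Partner A is `N#C[C:4]1=[CH:1]CC[CH:6]=[CH:3]1`, which bears C1, C3, C4 and C6, and partner B is `C[C:7]#[C:5]C#N`, which bears C5 and C7.

Partner A is a ring of six carbons with two methylene groups between C1 and C6, and its cyano group stands on C4. Its double bonds join C1 to C4 and C3 to C6, and a single bond joins C4 to C3. Partner B has a triple bond between C5 and C7, with a cyano group on C5 and a methyl group on C7. C1 and C6 are the two ends of the diene unit, and C5 and C7 are the two ends of the triple bond. Two bonds form, C1-C5 and C6-C7. As drawn, C4-C3 rises to a double bond, C1-C4 and C3-C6 drop to single bonds, and C5-C7 drops to a double bond. The product `C[C:7]1=[C:5](C#N)[C@H:1]2CC[C@@H:6]1[CH:3]=[C:4]2C#N` has one ring double bond between C5 and C7 and another between C3 and C4, and it keeps both cyano groups and the methyl group.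

Three matters stand to be judged from here: the height of the barrier, the two forming distances, and the place of the transition state on the path. The forecaster reasoned that the cyano group on C5 would make the alkyne electron poor. It reasoned that the cyano group on C4 would drain electron density from the diene and would weaken the donor-acceptor interaction. The forecaster concluded that the barrier would lie somewhat above that of an unsubstituted cyclic diene with a cyano alkyne.

The two new bonds were expected to differ. The forecaster argued that the cyano group on C4 would lower the donor character of the neighbouring C1, and it argued that C6 would be left as the more nucleophilic end of the diene. The forecaster assumed that the methyl-bearing carbon C7 would be the position attacked by preference, and that C5 would carry the smaller lobe of the acceptor orbital. It concluded that C6-C7 would be the shorter of the two and that C1-C5 would be the longer. The forecaster judged that both would still stand beyond a full bond, and it judged that the alkyne would stay nearly linear. It pictured a transition state central on the path.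

The computed saddle point carries a single imaginary frequency of 436i cm-1. Along the path the bonds change in one stage. At the saddle point the reacting atoms form a ring of six atoms. On the cyano-bearing carbon of the alkyne, the optimised structure has a C1-C5 distance of 2.34 Å at the transition state; the forecast of 2.40 Å for C1-C5 came out 0.06 Å too long, which counts as a hit. The methyl-bearing carbon shows a C6-C7 distance of 2.25 Å. The forecast of 2.15 Å for C6-C7 came out 0.10 Å too short, which counts as a hit. The product end of the path has a C1-C5 distance of 1.53 Å at the product end of the path and a C6-C7 distance of 1.52 Å.

How far these bonds have come needs a measure: by bond order is meant the Wiberg bond order in the IAO basis, by charge the IAO charge, at B3LYP-D3(BJ)/def2-SVP. The forming bonds stand at a bond order of 0.25 for C1-C5 at the transition state and a bond order of 0.30 for C6-C7. Inside the ring of partner A the calculation has a bond order of 1.26 for C4-C3, a bond order of 1.47 for C1-C4 and a bond order of 1.53 for C3-C6. The alkyne carbons of partner B show a bond order of 2.31 for C5-C7. C1-C5 has made 26% of its change in bond order, and C6-C7 has made 30% of its change in bond order. On average the two forming bonds stand at 28% of their change in bond order. The blind forecast that the transition state would be central does not hold: this is an early transition state.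

Of the two forming bonds, at the transition state, C6-C7 and C1-C5 are about equally far along. Of the stretching of the two forming bonds in the imaginary mode, C1-C5 makes up 45%. Between the two molecules, partner A has given up 0.11 e of charge at the transition state, and partner B has taken up 0.11 e of charge at the transition state. Among the frontier orbitals, the gap from the HOMO of partner A to the LUMO of partner B at B3LYP-D3(BJ)/def2-SVP, 5.3 eV, is smaller than the gap from the HOMO of partner B to the LUMO of partner A at B3LYP-D3(BJ)/def2-SVP, 6.1 eV.

Now the energetics: unless something else is named, barriers are counted from the separated molecules and given in electronic energy, in the gas phase, at B3LYP-D3(BJ)/def2-TZVP//B3LYP-D3(BJ)/def2-SVP. The step as a whole comes to a reaction energy of -45.0 kcal/mol in electronic energy between the separate, relaxed molecules of the two sides at B3LYP-D3(BJ)/def2-TZVP//B3LYP-D3(BJ)/def2-SVP in the gas phase. With the saddle point and the minima on both sides kept as optimised at B3LYP-D3(BJ)/def2-SVP, the barrier in electronic energy above the separated molecules in the gas phase comes to 17.3 kcal/mol at B3LYP-D3(BJ)/def2-SVP, 26.6 kcal/mol at B3LYP/6-31G(d), 21.3 kcal/mol at M06-2X/6-311+G(d,p), 22.1 kcal/mol at ωB97X-D/def2-SVP and 19.8 kcal/mol at B3LYP-D3(BJ)/def2-TZVP. The blind forecast of 24.0 kcal/mol for the barrier in electronic energy above the separated molecules at B3LYP-D3(BJ)/def2-TZVP//B3LYP-D3(BJ)/def2-SVP in the gas phase came out 4.2 kcal/mol too high.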